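`CC(=O)[N-:2]/[N+:5](C)=[N:8]/C(F)F.Br[C:4]#[CH:9]`

An acetyl group sits on N2, a methyl group on N5 and a difluoromethyl group on N8 of `CC(=O)[N-:2]/[N+:5](C)=[N:8]/C(F)F`, with the formal negative charge on N2 and the formal positive charge on N5. In the reaction as drawn for the bromo member, `CC(=O)[N-:2]/[N+:5](C)=[N:8]/C(F)F.Br[C:4]#[CH:9]>>CC(=O)[N:2]1[N:5](C)[N:8](C(F)F)[C:4](Br)=[CH:9]1`, the alkyne `[CH:9]#[C:4]Br` has a bromine on C4 and a hydrogen on C9. The trifluoromethyl member puts a trifluoromethyl group in place of that bromine, in `[CH:9]#[C:4]C(F)(F)F`, and changes nothing else. N8-C4 and N2-C9 form, closing a ring of five atoms through N2, N5, N8, C4 and C9. The varied group stands on C4, an atom that gains a bond, and C9 lies next to it.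

The forecaster reasoned that the negative end at N2 would make the alkyne's power to accept electron density the deciding factor. It expected that power to depend on how low the empty pi level would lie and how strongly the triple bond would be polarised toward C9. The forecaster thought the trifluoromethyl group would lower that level sharply, with no lone pairs to push back into the triple bond. The forecaster thought bromine would activate the triple bond more mildly, because its lone pairs should partly donate back. The forecaster expected the trifluoromethyl member to have the lower barrier, and it guessed a size for the gap between the two.

Energies are given in electronic energy at ωB97M-V/def2-TZVP//B3LYP-D3(BJ)/def2-SVP in the gas phase, unless something else is named, and a barrier is counted from the separated molecules. The blind forecast that the trifluoromethyl member would have the lower barrier holds: the barrier in electronic energy above the separated molecules at ωB97M-V/def2-TZVP//B3LYP-D3(BJ)/def2-SVP in the gas phase for the trifluoromethyl member, 10.8 kcal/mol, is lower than that for the bromo member, 14.0 kcal/mol. The barrier in electronic energy above the separated molecules at ωB97M-V/def2-TZVP//B3LYP-D3(BJ)/def2-SVP in the gas phase of the trifluoromethyl member lies 3.2 kcal/mol below that of the bromo member. The blind forecast of 2.5 kcal/mol for the gap by which the trifluoromethyl member would lie below the other, both barriers taken in electronic energy above the separated molecules at ωB97M-V/def2-TZVP//B3LYP-D3(BJ)/def2-SVP in the gas phase, came out 0.7 kcal/mol too small, which counts as a hit. For comparison, the barrier in electronic energy above the separated molecules at B3LYP-D3(BJ)/def2-SVP in the gas phase for the trifluoromethyl member, 3.8 kcal/mol, is lower than that for the bromo member, 7.5 kcal/mol. The step ends in `CC(=O)N1C=C(Br)N(C(F)F)N1C` for the bromo member and in `CC(=O)N1C=C(C(F)(F)F)N(C(F)F)N1C` for the trifluoromethyl member, and the reaction energy in electronic energy between the separate, relaxed molecules of the two sides at ωB97M-V/def2-TZVP//B3LYP-D3(BJ)/def2-SVP in the gas phase for the trifluoromethyl member, -75.2 kcal/mol, is lower than that for the bromo member, -73.9 kcal/mol.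

Now the transition states. The charges are IAO charges and the bond orders are of Wiberg's kind, in the IAO basis, at B3LYP-D3(BJ)/def2-SVP. The varied group stands on C4. The bond to ask about next is N8-C4, and beside it N2-C9. At the transition state of the bromo member, N2-C9 and N8-C4 are about equally far along, and at the transition state of the trifluoromethyl member, N2-C9 and N8-C4 are about equally far along. On the position along the path, the transition state is early in both members. The two members are about the same in the mean share of their change in bond order that the two forming bonds have made, the charge on N8, the charge on N2 and the synchronicity, all at the transition state.

The charges on the two alkyne carbons come next. At C4, the carbon that bears the group, the charge on C4 at the transition state of the bromo member, -0.17 e, is more negative than that at the transition state of the trifluoromethyl member, -0.11 e. At C9, the terminal carbon, the charge on C9 at the transition state of the trifluoromethyl member, -0.12 e, is more positive than that at the transition state of the bromo member, -0.18 e.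

And the charge on C9 at the transition state: does it go along with the barrier?

In this pair the lower barrier in electronic energy above the separated molecules at ωB97M-V/def2-TZVP//B3LYP-D3(BJ)/def2-SVP in the gas phase goes with the less negative charge on C9 at the transition state.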